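Start with the bonds, and read them off the reaction in front of you: `Brc1cc(ccc1)N/C(c1cc2[cH:6][c:4](-c3ccccc3)oc2cc1)=N/O.[CH3:2]>>c12c(ccc(/C(Nc3cc(ccc3)Br)=N\O)c1)O[C:4]([C@H:6]2[CH3:2])c1ccccc1`. One new bond has to be made: C6-C2 forms, joining the carbon of the methyl radical to the ring carbon C6 of the substrate. Does any bond have to break? None does. C4-C6 is the other bond to watch, and it becomes single in the product. In kind, the step is an addition of a small carbon radical to a carbon of a five-membered aromatic ring.

Now, which groups sit on the reacting atoms? In the substrate, C6 carries one hydrogen and is joined to the fused benzene ring, while C4 carries a phenyl group and the ring oxygen. And what do you find in the product? C6 holds its hydrogen and the new methyl group, and C4 bears the unpaired electron.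

That leaves you three open questions. How far apart are the two carbons of the new bond at the transition state, what has happened to the ring bond there, and how high is the barrier?

Take the new bond. The saddle point has a C6-C2 length of 2.27 Å in the transition state, and you can set that beside C6-C2 of length 1.54 Å at the product end. And the ring bond? Compare C4-C6 measuring 1.35 Å at the start of the path, C4-C6 measuring 1.38 Å at the transition state and C4-C6 measuring 1.51 Å at the product end of the path.

Now you need energies: the scale is gas-phase free energy (1 atm, 298 K, low modes treated after Grimme), from the separate molecules. The geometries and energies were obtained with OrbMol v2, a neural network potential. So how high is the step? The calculation gives a 16.5 kcal/mol barrier. And where does the step finish? For the step as a whole you have a reaction energy that comes to -14.7 kcal/mol between the separated, relaxed molecules of both sides. One starting conformer underlies the barrier. The potential approximates ωB97M-V with def2-TZVPD. One shift fitted to DFT on like steps raised the energy of the separated reactants by four tenths of a kcal/mol.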